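In `[CH2:5]=[S+:2][O-:9].O=C/[CH:4]=[CH:6]/c1ccco1>>O=C[C@H:4]1[CH2:5][S:2][O:9][C@@H:6]1c1ccco1` the bonds to be made are C5-C4 and O9-C6. Nothing is cut outright as drawn. C5-S2 drops to a single bond, and C4-C6 drops to a single bond. As drawn, from left to right, this step is a 1,3-dipolar cycloaddition of a sulfine (a thiocarbonyl oxide) to an alkene. The sulfine on the left, `[CH2:5]=[S+:2][O-:9]`, is a chain of three atoms: C5 is a methylene end with two hydrogens, S2 in the middle bears the formal positive charge, and O9 at the other end bears the formal negative charge. Its partner, `O=C/[CH:4]=[CH:6]/c1ccco1`, is an aldehyde with a carbon-carbon double bond next to the carbonyl group, drawn trans. C4 carries the formyl group and one hydrogen. C6 carries one hydrogen and a furan ring, attached through the ring carbon next to the furan oxygen. The right side, `O=C[C@H:4]1[CH2:5][S:2][O:9][C@@H:6]1c1ccco1`, is one molecule with a saturated ring of five atoms, running C4, C5, S2, O9, C6 and back to C4. The methylene end has joined the carbon that carries the formyl group, and the oxygen end has joined the carbon that carries the furan ring. Sulfur and oxygen are neutral in this drawing. C4 and C6 are stereocentres as drawn. Only the level of the energy changes: the geometries are those of B3LYP-D3(BJ)/def2-SVP; each reaction energy is taken between the separate, relaxed molecules of the two sides; all energies are electronic energies in the gas phase. This step's reaction energy reads -34.7 kcal/mol at B3LYP-D3(BJ)/def2-SVP and -28.2 kcal/mol at ωB97M-V/def2-TZVP, a shift of +6.5 kcal/mol. Among the 512 steps counted for this class, the median shift is +8.1 kcal/mol, with eight of ten between +6.5 kcal/mol and +9.6 kcal/mol; this step, one of those counted, lies at the lower end of that span. As to a further step of the class, its reaction energy at B3LYP-D3(BJ)/def2-SVP plus 8.1 kcal/mol stands for the one at ωB97M-V/def2-TZVP, with a margin of 1.6 kcal/mol, that span's farthest reach from its median; what the margin covers is the shift's spread among the counted steps, not the error of either level. For this step the rule yields -34.7 kcal/mol plus 8.1 kcal/mol, that is -26.6 kcal/mol; the value computed at ωB97M-V/def2-TZVP is -28.2 kcal/mol, 1.6 kcal/mol away, inside the margin.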